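Two bonds have to be made in `CC(=O)/[CH:4]=[CH:6]/[CH:1]=[CH2:7].C[N:2]=[O:9]>>CC(=O)[C@H:4]1[CH:6]=[CH:1][CH2:7][O:9][N:2]1C`: C4-N2 and C7-O9. As drawn, from left to right, this step is a hetero-Diels-Alder reaction of a diene with a heterodienophile. Nothing is broken outright as drawn; four further bonds change their order. The diene is `[CH2:7]=[CH:1]/[CH:6]=[CH:4]/C(C)=O`, an open chain of four carbons in the order C4, C6, C1, C7, with double bonds at C4-C6 and C1-C7 and a single bond at C6-C1 between them. C7 is a bare methylene end carrying two hydrogens and no substituent. C1 and C6 each bear one hydrogen. C4 bears one hydrogen and an acetyl group, whose ketone carbon is attached directly to C4, and the C4-C6 double bond is drawn trans. The other molecule is nitrosomethane, `C[N:2]=[O:9]`: N2 carries a methyl group and is double-bonded to O9. The two ends of the diene are different: C4 has the acetyl group and C7 has none. The two ends of the nitroso group differ too: nitrogen with its methyl, and bare oxygen. As drawn, C4 meets N2 and C7 meets O9. C4-C6 drops to a single bond, C1-C7 drops to a single bond, and N2-O9 drops to a single bond. C6-C1 rises to a double bond. At the saddle point the reacting atoms form a ring of six atoms, and the shape there is exo, with the acetyl carbonyl group s-trans to the C4-C6 double bond. The product, `CC(=O)[C@H:4]1[CH:6]=[CH:1][CH2:7][O:9][N:2]1C`, holds a new six-membered ring of C4, C6, C1, C7, O9 and N2, with one carbon-carbon double bond in it, at C6-C1. C4 now bears nitrogen, the acetyl group and one hydrogen and is a stereocentre, drawn as one configuration. C7 is a methylene bound to oxygen, and N2 bears its methyl group, C4 and O9. Barriers from the separated molecules, in electronic energy, in the gas phase, on geometries optimised at B3LYP-D3(BJ)/def2-SVP. At B3LYP-D3(BJ)/def2-SVP this step's barrier is 11.3 kcal/mol, at B3LYP-D3(BJ)/def2-TZVP 15.6 kcal/mol: a move by +4.3 kcal/mol. The 638 steps of its class computed alike show +3.9 kcal/mol in the median for that change, eight of ten between +3.0 kcal/mol and +4.9 kcal/mol: this step lies inside that span. A next step of this class computed alike: its barrier at B3LYP-D3(BJ)/def2-SVP plus the class's median, give or take 1.0 kcal/mol, is what to expect at B3LYP-D3(BJ)/def2-TZVP: it held in eight of ten or more of these steps. Held against this step: the sum, 15.2 kcal/mol, lies 0.4 kcal/mol from the barrier at B3LYP-D3(BJ)/def2-TZVP, 15.6 kcal/mol: inside the allowance.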